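The reaction as drawn is `C/[N:1]=[C:3](\C)[O:9][c:8]1cccc(-c2ccco2)c1>>C[N:1]([C:3](C)=[O:9])[c:8]1cccc(-c2ccco2)c1`, and the drawing places a methyl group on N1, another on C3 and an aryl ring on O9 through its carbon C8. The step drawn here, read from left to right, is a Chapman rearrangement. The left-hand molecule is an aryl imidate, in which a double bond joins C3 to N1, a single bond joins C3 to O9, and O9 links that unit to the aryl ring. The aryl ring is a benzene ring bearing a furan ring, which is attached through the furan carbon next to the furan oxygen. The ring carbon that carries the furan stands meta to C8, with one unsubstituted ring carbon between them. The right-hand molecule is a tertiary amide, with C3 as its carbonyl carbon and O9 as its carbonyl oxygen. Both sides hold the same atoms, with one molecule on each side, and neither molecule carries a formal charge. One bond is new on the product side: C8-N1, between the ring carbon and the nitrogen. One bond is gone: C8-O9, between that ring carbon and the oxygen. Around C3, O9-C3 rises to a double bond and C3-N1 drops to a single bond. N1 has two neighbouring atoms on the left and three on the right, while O9 has two on the left and one on the right. The geometries, the harmonic frequencies and the energies all come from one level, B3LYP-D3(BJ)/def2-SVP in the gas phase; both reaction energies are differences between the reactant and the product, each at its lowest located minimum, product side less reactant side; throughout this class one molecule becomes another; each species counts as an ideal gas at 1 atm, 298.15 K. The correction of this step is +0.3 kcal/mol: its reaction energy is -21.3 kcal/mol in electronic energy and -21.0 kcal/mol in free energy. The correction splits into +0.5 kcal/mol from zero-point energy and thermal enthalpy and -0.2 kcal/mol from the entropy term. Over all 14,077 computed steps in which one molecule becomes another, whatever their class, none larger than 26 non-hydrogen atoms, around a median of 0.0 kcal/mol, four in five of the corrections lie from -1.7 kcal/mol to +2.8 kcal/mol; for any such step of a class not counted here the electronic reaction energy stands as the estimate; margin 2.8 kcal/mol. Counting this class alone, 151 steps give a median correction of +1.0 kcal/mol, four in five between +0.4 kcal/mol and +1.9 kcal/mol; this step's own correction lies under that range. The class's rule gives a further step's reaction energy in free energy as its electronic reaction energy plus 1.0 kcal/mol, give or take 0.9 kcal/mol, as far as that range reaches from the median; both margins are on the correction between the two kinds of energy, neither on the level's own error. Worked on this step, the rule by the count of molecules keeps -21.3 kcal/mol; computed: -21.0 kcal/mol; 0.3 kcal/mol apart, inside the count's margin of 2.8 kcal/mol. With the class's median instead, -21.3 kcal/mol plus 1.0 kcal/mol makes -20.3 kcal/mol, 0.7 kcal/mol away from the computed -21.0 kcal/mol, inside the class's margin of 0.9 kcal/mol; on this step the rule by the count of molecules is the closer of the two; since the class's margin is the longer side of the class's range, a step beyond the end nearer the median can still lie inside that margin.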